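What could the forecaster see, and what could it not? It saw the drawn structures and the bonds that change, and it saw nothing computed. The drawing is this: `CC/[CH:8]=[N+:6](\C)[CH2-:1].CC(C)[C:3]#[CH:2]>>CC[C@@H:8]1[N:6](C)[CH2:1][C:3](C(C)C)=[CH:2]1`. The step drawn here, read from left to right, is a 1,3-dipolar cycloaddition of an azomethine ylide to an alkyne. Partner A is `[CH2-:1]/[N+:6](C)=[CH:8]/CC`, which bears C1, N6 and C8, and partner B is `[CH:2]#[C:3]C(C)C`, which bears C2 and C3.

What does the drawing settle? Two bonds form, C8-C2 and C1-C3. Partner A has a methylene end at C1, a carbon with an ethyl group at C8, and a methylated N6 between them. As drawn, N6 carries the positive charge and C1 the negative one. Partner B has a terminal carbon at C2 and an isopropyl group on C3. The drawn product is a five-membered ring of N6, C1, C3, C2 and C8, the C8-N6 double bond drops to a single bond, and a double bond remains between C2 and C3. The drawing leaves three things open: the height of the barrier, the length of the new bonds at the saddle point, and how far those bonds have come there.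

The forecaster reasoned that an ylide with no stabilising group would be high in energy and strongly nucleophilic. It judged the alkyne a poor electronic match, so a real barrier should remain. The forecaster argued that the step would release a great deal of energy. The transition state should therefore come early, with both forming bonds still long. The forecaster guessed a value for the barrier and a length for each forming bond.

Energy is the thing to pin down next. The level is ωB97M-V/def2-TZVP//B3LYP-D3(BJ)/def2-SVP in the gas phase, the energies are given in electronic energy with zero-point energy and a barrier is counted from the separated molecules, unless something else is named. Over the whole step the calculation has a -86.9 kcal/mol reaction energy at ωB97M-V/def2-TZVP//B3LYP-D3(BJ)/def2-SVP in the gas phase, in electronic energy with zero-point energy, between the separate, relaxed molecules of the two sides. How high is the saddle point on the way there? The calculation arrives at a barrier of 3.4 kcal/mol at ωB97M-V/def2-TZVP//B3LYP-D3(BJ)/def2-SVP in the gas phase, in electronic energy with zero-point energy, above the complex of the two partners. The same saddle point carries a barrier of -0.4 kcal/mol at ωB97M-V/def2-TZVP//B3LYP-D3(BJ)/def2-SVP in the gas phase, in electronic energy with zero-point energy, above the separated molecules. The blind forecast of 13.0 kcal/mol for the barrier in electronic energy with zero-point energy above the separated molecules at ωB97M-V/def2-TZVP//B3LYP-D3(BJ)/def2-SVP in the gas phase proved 13.4 kcal/mol too high. The minus sign means that the saddle point lies below the separated molecules, which first bind to a complex 3.8 kcal/mol below them.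

What goes into that saddle point? The electronic distortion energy of partner A at B3LYP-D3(BJ)/def2-SVP in the gas phase, 3.2 kcal/mol, is smaller than that of partner B, 4.9 kcal/mol. Against this cost stands an electronic interaction energy of -11.7 kcal/mol between the two distorted partners at the transition state at B3LYP-D3(BJ)/def2-SVP in the gas phase. Which pair of frontier orbitals lies closer? The gap from the HOMO of partner B to the LUMO of partner A at B3LYP-D3(BJ)/def2-SVP, 7.3 eV, is larger than the gap from the HOMO of partner A to the LUMO of partner B at B3LYP-D3(BJ)/def2-SVP, 5.0 eV.

Now the geometry: how long are the new bonds at the saddle point? At the end that bears the ethyl group, the optimised structure has C8-C2 measuring 2.54 Å at the transition state. The forecast of 2.25 Å for C8-C2 proved 0.29 Å too short. At the methylene end there is C1-C3 measuring 2.60 Å. The forecast of 2.35 Å for C1-C3 proved 0.25 Å too short. For scale, the finished ring carries C8-C2 measuring 1.52 Å at the product end of the path and C1-C3 measuring 1.53 Å.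

Lengths alone cannot say how much bonding is present, and that needs its own measure. By bond order is meant the Wiberg bond order in the IAO basis, by charge the IAO charge, at B3LYP-D3(BJ)/def2-SVP. Has charge crossed between the partners at the saddle point? Partner A has given up 0.12 e of charge at the transition state, and partner B has taken up 0.12 e of charge at the transition state. What of the bonds themselves? The new ones show a C8-C2 bond order of 0.17 at the transition state and a C1-C3 bond order of 0.17. Around N6 the structure has a C8-N6 bond order of 1.36 and a C1-N6 bond order of 1.32. The triple bond of partner B has a C2-C3 bond order of 2.69. One figure remains for the position of the saddle point on the path: the two forming bonds have made 15% of their change in bond order on average. The blind forecast that the transition state would be early holds: the transition state is early.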